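Notes to self on the ring closure of `[CH3:1]COC[CH:4]=[O:6]` to `[OH:6][C@@H:4]1[CH2:1]COC1`. Start with what the drawing shows. C1 is the terminal methyl carbon of an ethyl group, and its only carbon neighbour is a methylene that hangs on the ether oxygen. H1 is one of the hydrogens on C1. C4 is the aldehyde carbon, doubly bonded to O6, and it is linked through another methylene to the same ether oxygen. The full labelled reaction is `C(OC[CH3:1])[CH:4]=[O:6]>>C1OC[CH2:1][C@H:4]1[OH:6]`.

Three bonds change as drawn. C1-H1 breaks. O6-H1 forms, giving the hydroxyl group of the product. C1-C4 forms, and this new bond closes a ring of five atoms that contains the ether oxygen. C4-O6 drops to a single bond. The reacting atoms C1, H1, O6 and C4 make a ring of four atoms at the transition state.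

Now what a forecaster made of the structures alone. The forecaster reasoned that the methyl group has no neighbouring alkene to stabilise the carbon that gives up its hydrogen. It reasoned that the hydrogen transfer and the ring closure could not sit comfortably in one tight cyclic array. The forecaster expected the transfer of the hydrogen to oxygen to dominate the transition state, with the carbon-carbon bond closing only afterwards and without a second maximum. So it expected a path in two stages through one transition state, with the oxygen-hydrogen bond changing before the carbon-carbon bond. The forecaster pictured the hydrogen roughly midway between its two partners there, so the transition state should be central. On the energy, the forecaster argued that a strong alkyl carbon-hydrogen bond and a weak acceptor oxygen would make the step very costly.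

Conventions before any number: energies are given in electronic energy at B3LYP-D3(BJ)/def2-SVP in the gas phase, unless something else is named, and a barrier is counted from the minimum at the reactant end of the path. Also, the charges are IAO charges and the bond orders are of Wiberg's kind, in the IAO basis.

Walking along the path from the reactant end, the thing to look at is where H1 stands between C1 and O6, and how close C1 has come to C4. The calculation gives a point on the way up: at 49% of the stretch of the path in which the bonds change the electronic energy at B3LYP-D3(BJ)/def2-SVP in the gas phase is 66.5 kcal/mol above the minimum at the reactant end of the path, with C1-C4 at 2.01 Å (bond order 0.19), O6-H1 at 1.63 Å (0.02), C1-H1 at 1.13 Å (0.60).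

Where is the top? According to the calculation, the transition state lies at 65% of the stretch of the path in which the bonds change. On the position: the blind forecast that the transition state would be central holds: judged by how far the bond changes have come, the transition state is central.

Beyond the top, look at the same three distances again, with an eye on which partner H1 now belongs to. There, in the calculation, at 73% of the stretch of the path in which the bonds change the electronic energy at B3LYP-D3(BJ)/def2-SVP in the gas phase is 76.7 kcal/mol above the minimum at the reactant end of the path, with C1-C4 at 1.95 Å (bond order 0.60), O6-H1 at 1.22 Å (0.43), C1-H1 at 1.58 Å (0.12).

Do the bonds go as one event or as separate events? On the shape of the path: the blind forecast that the path would run in two stages does not hold: along the path the bonds change in one stage. On the sequence: the forecast that O6-H1 would change before C1-C4 along the path is one that the numbers lean against: they put C1-C4 ahead in bond order at both points, though not by enough on every measure for a firm call.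

How high is the climb? The calculation gives a barrier of 81.3 kcal/mol in electronic energy above the minimum at the reactant end of the path at B3LYP-D3(BJ)/def2-SVP in the gas phase. Single points on the same geometries give a barrier of 80.0 kcal/mol in electronic energy above the minimum at the reactant end of the path at ωB97M-V/def2-TZVP//B3LYP-D3(BJ)/def2-SVP in the gas phase. On the height: the blind forecast of 62.0 kcal/mol for the barrier in electronic energy above the minimum at the reactant end of the path at B3LYP-D3(BJ)/def2-SVP in the gas phase came out 19.3 kcal/mol too low.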